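`COC(=O)CC[C@@H:9]([CH2:8]C)[O:5][C:3](SC)=[S:2]`

Notes to self on this step, so I can rebuild it from the drawing. Three bonds are on the drawn list: H8-S2 forms, H8-C8 breaks and C9-O5 breaks. The reaction as drawn: `COC(=O)CC[C@@H:9]([CH2:8]C)[O:5][C:3](SC)=[S:2]>>COC(=O)CC/[CH:9]=[CH:8]\C.CS[C:3](=[O:5])[SH:2]`. As drawn, from left to right, this step is a Chugaev elimination.

Reading the reactant from the labels: C9 carries O5 and the chain that ends in the methyl ester. C8 sits next to C9 and bears H8 and a methyl group. O5 is joined to C3, and C3 holds S2 through a double bond and also carries a methylthio sulfur. Walking along the atoms gives the chain S2, C3, O5, C9, C8, H8, so H8 goes from C8 to S2, the other end of that chain. On the drawn product side, C8-C9 rises to a double bond, O5-C3 rises to a double bond and C3-S2 drops to a single bond. One molecule leaves as the unsaturated ester. The other is the fragment built on C3, which keeps O5, S2 and the methylthio sulfur, with the former H8 now on S2. The methyl ester and the methylthio group are drawn alike on both sides. In the calculation the reacting atoms form a ring of six atoms at the transition state.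

Two things to work out from here: where the transition state lies on the path, and whether the bonds change together or one after the other.

Ground rules for the numbers: the level is B3LYP-D3(BJ)/def2-SVP in the gas phase, the energies are given in electronic energy and a barrier is counted from the minimum at the reactant end of the path, unless something else is named. Bond orders are Wiberg bond orders in the IAO basis and charges are IAO charges.

Look at C9-O5 and the two bonds at H8: at 26% of the stretch of the path in which the bonds change, the electronic energy at B3LYP-D3(BJ)/def2-SVP in the gas phase is 22.8 kcal/mol above the minimum at the reactant end of the path, with H8-S2 at 2.17 Å (bond order 0.07), H8-C8 at 1.11 Å (0.84), C9-O5 at 1.84 Å (0.60).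

Now the top of the path. Where does the transition state lie? 61% of the stretch of the path in which the bonds change lies before the transition state. Judged by how far the bond changes have come at the transition state, 46% on average (under 40% early, over 60% late), the transition state is central; the per cent of the stretch says where it lies on the way, which is another measure. The saddle point has a 29.6 kcal/mol barrier at B3LYP-D3(BJ)/def2-SVP in the gas phase, in electronic energy, above the minimum at the reactant end of the path. Next to that figure goes a 35.0 kcal/mol barrier at ωB97M-V/def2-TZVP//B3LYP-D3(BJ)/def2-SVP in the gas phase, in electronic energy, above the minimum at the reactant end of the path.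

Do the bonds change together or one after the other? Along the path C9-O5 changes before H8-S2, and along the path C9-O5 changes before H8-C8. Along the path H8-C8 and H8-S2 change together. Along the path the bonds change in one stage.

What about C9-O5 against the two bonds at H8 at the saddle point? At the transition state, C9-O5 is further along than H8-S2, and C9-O5 is further along than H8-C8 at the transition state.

At which point of the stretch does each bond reach the middle of its change? C9-O5 reaches half of its change at 42% of the stretch of the path in which the bonds change; H8-C8 reaches half of its change at 70% of that stretch; H8-S2 reaches half of its change at 71% of that stretch.

Now back to H8-S2, with H8-C8 and C9-O5 next to it: at 95% of the stretch of the path in which the bonds change, the electronic energy at B3LYP-D3(BJ)/def2-SVP in the gas phase is 18.9 kcal/mol above the minimum at the reactant end of the path, with H8-S2 at 1.38 Å (bond order 0.86), H8-C8 at 1.85 Å (0.09), C9-O5 at 2.40 Å (0.04). The point at 95% of that stretch is not the path's end: its energy stands 11.4 kcal/mol above the minimum at the product end of the path. The calculation has a reaction energy of 7.5 kcal/mol at B3LYP-D3(BJ)/def2-SVP in the gas phase, in electronic energy, between the minima at the two ends of the path.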